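We begin at the reactant end of the path, with the whole step written on the board as drawn: `C/[N+:7]([CH2-:3])=[CH:9]/c1ccc(F)cc1.O=C[CH:5]=[CH2:1]>>C[N:7]1[CH2:3][C@H:5](C=O)[CH2:1][C@@H:9]1c1ccc(F)cc1`. The step drawn here, read from left to right, is a 1,3-dipolar cycloaddition of an azomethine ylide to an alkene.

Let us read the left side slowly. N7 carries a methyl group and a formal positive charge, and it is double-bonded to C9, which bears the fluorophenyl ring. N7 is also joined to C3, a methylene end with a formal negative charge. That gives us a three-atom unit with C3 and C9 at its ends and N7 in the middle. The second partner has a double bond between C1, a terminal methylene carbon, and C5, which bears the formyl group. At this end of the path, no bond joins the two partners.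

Now the right side. There, C9 is bonded to C1 and C3 is bonded to C5, and those are the two new bonds. C9-N7 drops to a single bond, and C1-C5 drops to a single bond. We trace the ring with a finger: N7, C3, C5, C1, C9 and back to N7, five atoms. The formal charges are gone, N7 keeps its methyl group, C5 keeps the formyl group and C9 keeps the fluorophenyl ring. The transition state we are following is exo, with the formyl group s-trans to the reacting C1-C5 double bond.

Before we walk along the path, we fix our conventions. Unless something else is named, an energy here is an electronic energy at B3LYP-D3(BJ)/def2-SVP in the gas phase and a barrier is counted from the complex of the two partners. Bond orders are Wiberg bond orders in the IAO basis. The path runs in one stage.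

Let us stop and put our eyes on C9-C1 and C3-C5. The point at 25% of the stretch of the path in which the bonds change has an electronic energy at B3LYP-D3(BJ)/def2-SVP in the gas phase of 1.7 kcal/mol above the complex of the two partners, with 2.39 Å for C9-C1 (bond order 0.28), 2.56 Å for C3-C5 (0.19).

Where does the transition state lie? The transition state is reached at 27% of the stretch of the path in which the bonds change.

How high is that barrier? The calculation gives a 1.7 kcal/mol barrier above the complex of the two partners, in electronic energy at B3LYP-D3(BJ)/def2-SVP in the gas phase. Beside it stands a 1.6 kcal/mol barrier above the complex of the two partners, in electronic energy at ωB97M-V/def2-TZVP//B3LYP-D3(BJ)/def2-SVP in the gas phase.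

How far have the two forming bonds come at the transition state? At the transition state the two forming bonds stand, on average, at 20% of their change in bond order; under 40% counts as early and over 60% as late, so it is early; the per cent of the stretch measures something else, the place on the way.

We keep our eyes on the same two pairs of atoms, C9 with C1 and C3 with C5. The point at 96% of the stretch of the path in which the bonds change has an electronic energy at B3LYP-D3(BJ)/def2-SVP in the gas phase of 38.6 kcal/mol below the complex of the two partners, with 1.63 Å for C9-C1 (bond order 0.93), 1.72 Å for C3-C5 (0.87). From the point at 96% of that stretch the energy has 9.8 kcal/mol yet to fall to the minimum at the product end of the path. The step as a whole comes out with a -48.4 kcal/mol reaction energy between the minima at the two ends of the path, in electronic energy at B3LYP-D3(BJ)/def2-SVP in the gas phase. For steps of this kind the more reliable ωB97M-V/def2-TZVP puts the reaction energy about 9 kcal/mol lower than B3LYP-D3(BJ)/def2-SVP does, which would make it about -57 kcal/mol for this step.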